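I start with two drawings. The methylthio member is `CS/[CH:3]=[CH:9]/[CH:4]=[CH2:2].c1coc([CH:6]=[O:5])n1>>CS[C@@H:3]1[CH:9]=[CH:4][CH2:2][C@H:6](c2ncco2)[O:5]1`. The acetyl member is `CC(=O)/[CH:3]=[CH:9]/[CH:4]=[CH2:2].c1coc([CH:6]=[O:5])n1>>CC(=O)[C@H:3]1[CH:9]=[CH:4][CH2:2][C@@H:6](c2ncco2)[O:5]1`.

I read the methylthio drawing atom by atom. The diene `[CH2:2]=[CH:4]/[CH:9]=[CH:3]/SC` meets the aldehyde `[O:5]=[CH:6]c1ncco1`, and `CS[C@@H:3]1[CH:9]=[CH:4][CH2:2][C@H:6](c2ncco2)[O:5]1` comes out. Two bonds form: C2-C6 and C3-O5. C2 is the methylene end of the diene. C6 is the aldehyde carbon. O5 is the aldehyde oxygen, and it goes to C3, the other end of the diene. The reacting atoms form a ring of six atoms. I walk round it: C2, C4, C9, C3, O5, C6, and back to C2. In the product, C4-C9 is the double bond of that ring. C6-O5 drops to a single bond, and so do C2-C4 and C3-C9. The acetyl drawing shows the same bonds on the same labels.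

Now I place the other two dienes beside these. The methyl member starts from `[CH2:2]=[CH:4]/[CH:9]=[CH:3]/C`. The fluoro member starts from `[CH2:2]=[CH:4]/[CH:9]=[CH:3]/F`. The aldehyde stays the same throughout. Only the group on C3 varies, and C3 is the very atom that takes up O5. I sort the groups by the atom joined to C3. In the methyl and acetyl members that atom is carbon, and in the acetyl member it is a carbonyl carbon. In the methylthio member it is sulfur. In the fluoro member it is fluorine. C2 carries no group in any member.

That leaves my questions. How high is each barrier? And what else changes from member to member along with it?

I need energies now. The setting, unless another is named: electronic energy, ωB97M-V/def2-TZVP//B3LYP-D3(BJ)/def2-SVP, the gas phase, with a barrier measured from the separated molecules. Across the four dienes the calculation spans a range of 5.3 kcal/mol between the lowest and the highest value of the barrier in electronic energy above the separated molecules at ωB97M-V/def2-TZVP//B3LYP-D3(BJ)/def2-SVP in the gas phase in the series. I put them in line: in rising order of the barrier in electronic energy above the separated molecules at ωB97M-V/def2-TZVP//B3LYP-D3(BJ)/def2-SVP in the gas phase: the methylthio member, 17.5 kcal/mol; the methyl member, 19.2 kcal/mol, and the fluoro member, 19.4 kcal/mol, about the same; the acetyl member, 22.8 kcal/mol.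

Does the reaction energy change along with the barrier? I go through the members one at a time. Closing the ring from the methylthio diene comes with a reaction energy of -28.5 kcal/mol in electronic energy between the separate, relaxed molecules of the two sides at ωB97M-V/def2-TZVP//B3LYP-D3(BJ)/def2-SVP in the gas phase for the methylthio member. The methyl diene brings a reaction energy of -29.5 kcal/mol in electronic energy between the separate, relaxed molecules of the two sides at ωB97M-V/def2-TZVP//B3LYP-D3(BJ)/def2-SVP in the gas phase for the methyl member. For the fluoro diene I find a reaction energy of -36.2 kcal/mol in electronic energy between the separate, relaxed molecules of the two sides at ωB97M-V/def2-TZVP//B3LYP-D3(BJ)/def2-SVP in the gas phase for the fluoro member. The acetyl diene ends with a reaction energy of -26.9 kcal/mol in electronic energy between the separate, relaxed molecules of the two sides at ωB97M-V/def2-TZVP//B3LYP-D3(BJ)/def2-SVP in the gas phase for the acetyl member.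

Next I go to the saddle point itself and its two new bonds. The bond orders are of Wiberg's kind, in the IAO basis, at B3LYP-D3(BJ)/def2-SVP. How evenly do the two new bonds change? I take that one quantity for all four: in rising order of the synchronicity at the transition state: the methylthio member, 0.74; the acetyl member, 0.85, and the fluoro member, 0.87, and the methyl member, 0.89, about the same.

Which bond has come further in the methylthio member? C2-C6 is further along than C3-O5 at the transition state of the methylthio member. I want the figures for it: C2-C6 stands at 51% of its change in bond order at the transition state of the methylthio member, and C3-O5 stands at 30% of its change in bond order.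

I check the same two bonds in the acetyl member. Here C2-C6 stands at 50% of its change in bond order at the transition state of the acetyl member, and C3-O5 stands at 37% of its change in bond order. I do the methyl member next: C2-C6 stands at 47% of its change in bond order at the transition state of the methyl member, and C3-O5 stands at 38% of its change in bond order. The fluoro member is left: C2-C6 stands at 44% of its change in bond order at the transition state of the fluoro member, and C3-O5 stands at 34% of its change in bond order.

How far has each ring closure come as a whole? I commit to one figure per member. The two forming bonds have made 41% of their change in bond order on average at the transition state of the methylthio member. For the next diene, the two forming bonds have made 42% of their change in bond order on average at the transition state of the methyl member. Then the two forming bonds have made 39% of their change in bond order on average at the transition state of the fluoro member. Then the two forming bonds have made 44% of their change in bond order on average at the transition state of the acetyl member.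

One question remains: where does each saddle point stand on the path? The transition state of the methylthio member is central, and the transition state of the methyl member is central. Likewise, the transition state of the acetyl member is central. For the diene with fluorine on C3, the transition state of the fluoro member is early.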